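I begin with the ring of atoms in which the bonds change, and I read it off the step as drawn: `Fc1c(F)c(F)c([C:5]([S:7][CH2:9][CH:2]=[CH2:8])=[CH2:6])c(F)c1F>>Fc1c(F)c(F)c([C:5](=[S:7])[CH2:6][CH2:8][CH:2]=[CH2:9])c(F)c1F`. At the saddle point, six reacting atoms make that ring. I count them round: C6, C5, S7, C9, C2, C8, and back to C6. The shape of that ring at the saddle point is a chair. C6-C8 forms. S7-C9 breaks. C5-S7 rises to a double bond, and C9-C2 rises to a double bond too. C6-C5 drops to a single bond, and so does C2-C8. The aryl ring carrying five fluorine atoms stays on C5 on both sides.

The step drawn here, read from left to right, is a Claisen-type [3,3]-sigmatropic rearrangement of an allyl vinyl or allyl aryl ether, sulfide or amine.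

Now I fix where the structures come from. The saddle point and the minima on both sides were optimised at B3LYP-D3(BJ)/def2-SVP in the gas phase. Every other level I use is a single point on those structures. Three questions are open. How high is the barrier at the level of the structures? What is the reaction energy there? How far do these numbers differ from level to level?

What follows is electronic energy at B3LYP-D3(BJ)/def2-SVP in the gas phase, with each barrier counted from the reactant at its lowest located minimum, wherever nothing else is named. The step costs a barrier of 19.1 kcal/mol in electronic energy above the reactant at its lowest located minimum at B3LYP-D3(BJ)/def2-SVP in the gas phase. For the whole step, the calculation has a reaction energy that comes to -3.9 kcal/mol in electronic energy between the reactant and the product, each at its lowest located minimum at B3LYP-D3(BJ)/def2-SVP in the gas phase.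

I take the other levels in turn, by name. I start with B3LYP/6-31G(d). On those geometries the step costs a barrier of 16.9 kcal/mol in electronic energy above the reactant at its lowest located minimum at B3LYP/6-31G(d)//B3LYP-D3(BJ)/def2-SVP in the gas phase. Next comes a reaction energy that comes to -6.4 kcal/mol in electronic energy between the reactant and the product, each at its lowest located minimum at B3LYP/6-31G(d)//B3LYP-D3(BJ)/def2-SVP in the gas phase. Set against B3LYP-D3(BJ)/def2-SVP, B3LYP/6-31G(d)//B3LYP-D3(BJ)/def2-SVP lowers the barrier, counted from the reactant at its lowest located minimum, by 2.2 kcal/mol; both barriers are in electronic energy in the gas phase.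

I stay with that basis set and turn to B3LYP-D3(BJ)/6-31G(d). Here the step costs a barrier of 17.5 kcal/mol in electronic energy above the reactant at its lowest located minimum at B3LYP-D3(BJ)/6-31G(d)//B3LYP-D3(BJ)/def2-SVP in the gas phase. Beside it stands a reaction energy that comes to -4.8 kcal/mol in electronic energy between the reactant and the product, each at its lowest located minimum at B3LYP-D3(BJ)/6-31G(d)//B3LYP-D3(BJ)/def2-SVP in the gas phase. Set against B3LYP-D3(BJ)/def2-SVP, B3LYP-D3(BJ)/6-31G(d)//B3LYP-D3(BJ)/def2-SVP lowers the barrier, counted from the reactant at its lowest located minimum, by 1.6 kcal/mol; both barriers are in electronic energy in the gas phase.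

Now I change the name of the method and take M06-2X/6-311+G(d,p). The same structures now carry a barrier of 22.7 kcal/mol in electronic energy above the reactant at its lowest located minimum at M06-2X/6-311+G(d,p)//B3LYP-D3(BJ)/def2-SVP in the gas phase. With it goes a reaction energy that comes to -2.5 kcal/mol in electronic energy between the reactant and the product, each at its lowest located minimum at M06-2X/6-311+G(d,p)//B3LYP-D3(BJ)/def2-SVP in the gas phase. Set against B3LYP-D3(BJ)/def2-SVP, M06-2X/6-311+G(d,p)//B3LYP-D3(BJ)/def2-SVP raises the barrier, counted from the reactant at its lowest located minimum, by 3.6 kcal/mol; both barriers are in electronic energy in the gas phase.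

One basis set remains, and the level is M06-2X/def2-TZVP. On the same geometries the step costs a barrier of 23.6 kcal/mol in electronic energy above the reactant at its lowest located minimum at M06-2X/def2-TZVP//B3LYP-D3(BJ)/def2-SVP in the gas phase. Next comes a reaction energy that comes to -1.3 kcal/mol in electronic energy between the reactant and the product, each at its lowest located minimum at M06-2X/def2-TZVP//B3LYP-D3(BJ)/def2-SVP in the gas phase. Set against B3LYP-D3(BJ)/def2-SVP, M06-2X/def2-TZVP//B3LYP-D3(BJ)/def2-SVP raises the barrier, counted from the reactant at its lowest located minimum, by 4.5 kcal/mol; both barriers are in electronic energy in the gas phase.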